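In the reaction as drawn, `[cH:6]1[cH:4][n:8][n:9][cH:11][n:1]1.CCOC(=O)/[CH:3]=[CH:2]/C>>CCOC(=O)[C@H:3]1[C@@H:4]2[CH:6]=[N:1][C@@H:11]([N:9]=[N:8]2)[C@@H:2]1C`, C11 of the six-membered ring stands between two nitrogens, N1 and N9, while C4 is bonded to N8 and C6. On the alkene, C3 carries the ester group and C2 carries the methyl group. As drawn, from left to right, this step is a Diels-Alder reaction of an azine with an alkene or allene. Two bonds form, C4-C3 and C11-C2. In the drawn product, N8-N9 and C6-N1 are double bonds, and C3-C2 drops to a single bond.

From these structures the forecaster reasoned that the ring would accept electrons from its partner. With its ester the alkene was expected to be electron-poor as well, so the pairing should be mismatched and the barrier should be raised by it. The forecaster argued that C11 would be the most electron-deficient end of the ring, and, mistakenly, that the methyl group would make C2 the richer alkene carbon; C2, β to the ester, is in fact the electron-poorer one. On that mistaken view it expected C11-C2 to run ahead of C4-C3, partly because it took the ester to draw density from C3, when in fact the ester draws π density mainly from C2. The forecaster pictured a single saddle on a path in one stage, and it expected the second closure to need no intermediate. With two electron-poor partners, the transition state should lie near the middle of the path.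

What follows is electronic energy at B3LYP-D3(BJ)/def2-SVP in the gas phase, with each barrier counted from the complex of the two partners, wherever nothing else is named. Bond orders are Wiberg bond orders in the IAO basis and charges are IAO charges. The shape of the transition state is s-trans, with the carbonyl oxygen of the ester on C3 on the side of its bond to C3 away from C3-C2.

Where on the path does the transition state lie? 55% of the stretch of the path in which the bonds change lies before the transition state. The atoms to read there are C4, C3, C11 and C2. At 55% of the stretch of the path in which the bonds change, the electronic energy at B3LYP-D3(BJ)/def2-SVP in the gas phase is 24.4 kcal/mol above the complex of the two partners, with C4-C3 at 2.14 Å (bond order 0.40), C11-C2 at 2.07 Å (0.43). The climb to this saddle point comes out as a 25.6 kcal/mol barrier above the complex of the two partners, in electronic energy at ωB97M-V/def2-TZVP//B3LYP-D3(BJ)/def2-SVP in the gas phase. Its counterpart on the path itself is a 24.4 kcal/mol barrier above the complex of the two partners, in electronic energy at B3LYP-D3(BJ)/def2-SVP in the gas phase. The blind forecast of 26.0 kcal/mol for the barrier in electronic energy above the complex of the two partners at B3LYP-D3(BJ)/def2-SVP in the gas phase proved 1.6 kcal/mol too high, which counts as a hit.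

As for the place of the saddle point, the blind forecast that the transition state would be central holds: judged by how far the bond changes have come at the transition state, 45% on average (under 40% early, over 60% late), the transition state is central; the per cent of the stretch says where it lies on the way, which is another measure. The two new bonds can also be followed one at a time. C11-C2 is half changed at 57% of the stretch of the path in which the bonds change, and C4-C3 is half changed at 60% of that stretch. The blind forecast that C11-C2 would change before C4-C3 along the path stays open: the calculation does not settle it. The forecast that the path would run in one stage holds: the path has a single stage.

On the other side of the saddle point, C4-C3 and C11-C2 are read once more. At 97% of the stretch of the path in which the bonds change, the electronic energy at B3LYP-D3(BJ)/def2-SVP in the gas phase is 2.5 kcal/mol above the complex of the two partners, with C4-C3 at 1.72 Å (bond order 0.84), C11-C2 at 1.65 Å (0.88). The point at 97% of that stretch is not the path's end: its energy stands 5.7 kcal/mol above the minimum at the product end of the path. The calculation gives a reaction energy that comes to -3.2 kcal/mol between the minima at the two ends of the path, in electronic energy at B3LYP-D3(BJ)/def2-SVP in the gas phase. For steps of this kind the more reliable ωB97M-V/def2-TZVP puts the reaction energy about 6 kcal/mol lower than B3LYP-D3(BJ)/def2-SVP does, which would make it about -9 kcal/mol for this step.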